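Student: Which bonds have to be made and broken in `COC(=O)C[C:9](C)([CH3:3])[N+:5](C)(C)[O-:2]>>COC(=O)C[C:9](C)=[CH2:3].C[N:5](C)[OH:2]`, and what are the molecules on each side of this step?

Tutor: On the product side H3-O2 is new, while H3-C3 and C9-N5 are gone. As drawn, from left to right, this step is a Cope elimination. One molecule stands on the left and two on the right. The reactant, `COC(=O)C[C:9](C)([CH3:3])[N+:5](C)(C)[O-:2]`, is an amine oxide that also carries a methyl ester. N5 has a formal positive charge and O2 a formal negative charge, and N5 is bonded to O2, to C9 and to two methyl groups. Besides N5, C9 bears C3, one further methyl group, and a methylene group that leads to the carbonyl carbon of the ester. C3 is a methyl carbon, and H3 is one of its three hydrogens. The atoms from O2 to H3 run in a line through N5, C9 and C3. The first product, `[CH2:3]=[C:9](C)CC(=O)OC`, is an ester again, and in it C3-C9 rises to a double bond, with C3 as a terminal methylene carbon. The second product, `C[N:5](C)[OH:2]`, is dimethylhydroxylamine: N5 and O2 carry no formal charge, and H3 is the hydroxyl hydrogen on O2.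

The two levels differ in how the energy is computed, not in the structures: the geometries are those of B3LYP-D3(BJ)/def2-SVP; reaction energies are differences between the separate, relaxed molecules of the two sides; the energies are electronic, in the gas phase. This step's reaction energy is 7.2 kcal/mol at B3LYP-D3(BJ)/def2-SVP and 1.8 kcal/mol at B3LYP-D3(BJ)/def2-TZVP; the shift is -5.4 kcal/mol. Over 81 counted steps of this class, shifts run from -4.4 kcal/mol to -2.0 kcal/mol in eight cases of ten, with a median of -3.1 kcal/mol; this step is not among those counted; it lies under that span. Given a further step of the class, the class's rule gives that step's reaction energy at B3LYP-D3(BJ)/def2-TZVP as the one at B3LYP-D3(BJ)/def2-SVP less 3.1 kcal/mol; 1.3 kcal/mol is the margin (how far that span reaches from its median); it is the shift's spread that the margin measures: how near either level comes to the true value is another matter. Applied to this step, the rule turns 7.2 kcal/mol into 4.1 kcal/mol (less 3.1 kcal/mol); at B3LYP-D3(BJ)/def2-TZVP the calculation gives 1.8 kcal/mol, a gap of 2.3 kcal/mol, outside the margin; taken over unchanged, the value at B3LYP-D3(BJ)/def2-SVP would lie 5.4 kcal/mol from the one at B3LYP-D3(BJ)/def2-TZVP.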